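I start with what is drawn. The reactant is `CC(O)CON=O`, with labels `C[CH:1](CO[N:5]=[O:9])[OH:8]`. C1 carries a methyl group, the hydrogen H1, the hydroxyl oxygen O8 with its hydrogen H8, and a methylene group. That methylene is bound to an ether oxygen, and the ether oxygen is bound to N5. N5 is doubly bonded to O9. The product is `C[C:1](=[O:8])CO[NH:5][OH:9]`. There C1 is a ketone carbon, N5 carries the former H1, and O9 carries the former H8.

I list the changes. C1-H1 breaks. N5-H1 forms. O8-H8 breaks. O9-H8 forms. C1-O8 rises to a double bond. N5-O9 drops to a single bond. Two hydrogens change places in the same step. At the transition state the reacting atoms form a ring of six atoms.

What would one expect from the structures alone? The forecaster pictured a hydride-like move of H1 to nitrogen coupled to a proton move of H8 between the two oxygens. It reasoned that the transfer from carbon to nitrogen would be cramped and therefore the costly part. The forecaster thought the methyl group and the ether oxygen would help somewhat, and it still expected a demanding climb for moving two hydrogens at once. The forecaster argued that a proton between two oxygens should move easily. It reasoned that alkoxide character on O8 would then push H1 out of C1. So it expected O9-H8 to change before N5-H1, and it expected a path in two stages through one transition state. The forecaster judged the overall change to be roughly thermoneutral, and it expected a central transition state.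

Now I walk the path. I need conventions before any number. For the energies, barriers are counted from the minimum at the reactant end of the path; unless something else is named they are given in electronic energy, in the gas phase, at B3LYP-D3(BJ)/def2-SVP. For the bonds, the charges are IAO charges and the bond orders are of Wiberg's kind, in the IAO basis.

I stop at a point on the way up and look at both hydrogens, each between its two partners: at 49% of the stretch of the path in which the bonds change the electronic energy at B3LYP-D3(BJ)/def2-SVP in the gas phase is 43.3 kcal/mol above the minimum at the reactant end of the path, with N5-H1 at 1.40 Å (bond order 0.33), O9-H8 at 1.55 Å (0.15), C1-H1 at 1.27 Å (0.56), O8-H8 at 1.00 Å (0.71).

Where is the top? The calculation says that the transition state comes at 61% of the stretch of the path in which the bonds change. The height of that top comes out as a 48.9 kcal/mol barrier in electronic energy above the minimum at the reactant end of the path at B3LYP-D3(BJ)/def2-SVP in the gas phase. Single-point energies on the same geometries put there a 57.4 kcal/mol barrier in electronic energy above the minimum at the reactant end of the path at ωB97M-V/def2-TZVP//B3LYP-D3(BJ)/def2-SVP in the gas phase. On the height, the blind forecast of 37.0 kcal/mol for the barrier in electronic energy above the minimum at the reactant end of the path at B3LYP-D3(BJ)/def2-SVP in the gas phase lies 11.9 kcal/mol under the calculated value. The blind forecast that the transition state would be central holds: judged by how far the bond changes have come, the transition state is central.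

How do the two hydrogens compare at the top? For H1, C1-H1 and N5-H1 are about equally far along at the transition state. For H8, O9-H8 and O8-H8 are about equally far along at the transition state. Across the two pairs, at the transition state, O9-H8 is less advanced than N5-H1.

I commit to the next stop, past the top. I look again at H8 between O8 and O9, and at what remains between C1 and H1: at 76% of the stretch of the path in which the bonds change the electronic energy at B3LYP-D3(BJ)/def2-SVP in the gas phase is 38.8 kcal/mol above the minimum at the reactant end of the path, with N5-H1 at 1.07 Å (bond order 0.81), O9-H8 at 1.07 Å (0.61), C1-H1 at 1.74 Å (0.09), O8-H8 at 1.36 Å (0.25).

Two questions remain. Concerning the number of stages, the blind forecast that the path would run in two stages does not hold: the path runs in one stage. As to the sequence of the two new bonds, the forecast that O9-H8 would change before N5-H1 along the path has the numbers leaning against it: they put N5-H1 ahead, though not by enough on every measure for a firm call.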